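Notes to self on the allyl aryl ether `C=CCOc1cccc(C(F)F)c1` going to the dienone `C=CC[C@H]1C(=O)C=CC=C1C(F)F`, boat path. Labelled reaction for reference: `FC(F)[c:10]1[cH:8]cc[c:9]([O:3][CH2:2][CH:5]=[CH2:1])[cH:6]1>>FC(F)[C:10]1=[CH:8]C=C[C:9](=[O:3])[C@@H:6]1[CH2:1][CH:5]=[CH2:2]`.

The forecaster thought at once of a sigmatropic shift of the allyl group from oxygen to the ring carbon next to the ether carbon. It reasoned that the six atoms O3, C2, C5, C1, C6 and C9 would make up the reacting ring. The forecaster argued that the boat shape should cost extra over the chair alternative, and it thought that this extra would come from eclipsing and from weaker overlap between the two ends. The forecaster judged that such a step should already be demanding, since the benzene ring would give up its special stability on the way to the dienone. The difluoromethyl group on C10 was expected to matter little for the barrier, since the forecaster assumed that it would not be conjugated with any developing charge. For the geometry, the forecaster reasoned that both partial bonds should be stretched somewhat beyond what it pictured for the usual case, and it expected the new carbon-carbon contact to be the longer of the two. The forecaster concluded that the transition state would be central.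

What the drawn structures alone say: C6-C1 forms and O3-C2 breaks. C9-O3 rises to a double bond, and so does C2-C5. C5-C1 drops to a single bond, and so does C6-C9. Six labelled atoms form the ring at the saddle point, in a boat. C10 and C8 are labelled too and lie outside that ring, with the difluoromethyl group on C10, the neighbour of C6.

Now the geometry. The ether bond starts as O3-C2 measuring 1.42 Å at the reactant end of the path. The optimised saddle point has O3-C2 measuring 2.20 Å at the transition state. On this breaking bond, the forecast of 2.10 Å for O3-C2 was 0.10 Å too short, which counts as a hit. The other partial bond appears there as C6-C1 measuring 2.26 Å. The forecast of 2.30 Å for C6-C1 was 0.04 Å too long, which counts as a hit. For my own reference, this bond ends up as C6-C1 measuring 1.57 Å at the product end of the path.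

Next question: how far has each bond come at the saddle point? A convention for what comes next: by bond order is meant the Wiberg bond order in the IAO basis, by charge the IAO charge, at B3LYP-D3(BJ)/def2-SVP. The two partial bonds show up as C6-C1 with a bond order of 0.34 at the transition state and O3-C2 with a bond order of 0.25. In terms of progress, C6-C1 has made 37% of its change in bond order, while O3-C2 has made 74% of its change in bond order. Put as a sequence, along the path C6-C1 lags behind O3-C2. Inside the ring the calculation finds C9-O3 with a bond order of 1.47 at the transition state, C2-C5 with a bond order of 1.54 and C5-C1 with a bond order of 1.42. On the ring side there is C6-C9 with a bond order of 1.18, and outside the six-atom array C10-C6 with a bond order of 1.24 and C8-C10 with a bond order of 1.53. Averaging, the two forming and breaking bonds have made 55% of their change in bond order on average. As to where the saddle point sits on the path, the blind forecast that the transition state would be central holds: this is a central transition state. Also worth noting: the path runs in one stage.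

Charges, each atom with its reactant value beside it. Oxygen goes from O3 with a charge of -0.33 e at the reactant end of the path to O3 with a charge of -0.45 e at the transition state. The allyl carbon that it leaves goes from C2 with a charge of -0.04 e at the reactant end of the path to C2 with a charge of -0.15 e at the transition state.

Finally the energies. Convention: energies are given in free energy (low modes after Grimme, 1 M) at ωB97M-V/def2-TZVP//B3LYP-D3(BJ)/def2-SVP in the gas phase, unless something else is named, and a barrier is counted from the minimum at the reactant end of the path. The step comes with a reaction energy in free energy (low modes after Grimme, 1 M) between the minima at the two ends of the path at ωB97M-V/def2-TZVP//B3LYP-D3(BJ)/def2-SVP in the gas phase that comes to 10.8 kcal/mol. How high is the saddle point, and how does the answer depend on the functional? With the geometry method itself I get a barrier of 34.8 kcal/mol in free energy (low modes after Grimme, 1 M) above the minimum at the reactant end of the path at B3LYP-D3(BJ)/def2-SVP in the gas phase. Another functional on the same geometries yields a barrier of 44.0 kcal/mol in free energy (low modes after Grimme, 1 M) above the minimum at the reactant end of the path at M06-2X/def2-TZVP//B3LYP-D3(BJ)/def2-SVP in the gas phase. The reference value for these notes is a barrier of 42.6 kcal/mol in free energy (low modes after Grimme, 1 M) above the minimum at the reactant end of the path at ωB97M-V/def2-TZVP//B3LYP-D3(BJ)/def2-SVP in the gas phase. Regarding that height, the blind forecast of 36.0 kcal/mol for the barrier in free energy (low modes after Grimme, 1 M) above the minimum at the reactant end of the path at ωB97M-V/def2-TZVP//B3LYP-D3(BJ)/def2-SVP in the gas phase was 6.6 kcal/mol too low.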